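`N#C/[CH:8]=[CH:7]/[CH:4]=[CH2:2].CN1C(=O)[CH:5]=[CH:1]C1=O`

Two carbon-carbon bonds have to be made in this step, and none is broken outright: C2-C5 forms and C8-C1 forms. Beside them, C2-C4 drops to a single bond, C7-C8 drops to a single bond, C5-C1 drops to a single bond, and C4-C7 rises to a double bond. The partners are `N#C/[CH:8]=[CH:7]/[CH:4]=[CH2:2]`, which carries a cyano group on C8, and `CN1C(=O)[CH:5]=[CH:1]C1=O`, a five-membered imide ring with a methyl group on nitrogen. They give `CN1C(=O)[C@H:5]2[CH2:2][CH:4]=[CH:7][C@H:8](C#N)[C@H:1]2C1=O`, in which the new carbocycle shares C5-C1 with the imide ring. At the transition state the reacting atoms form a ring of six atoms, and the arrangement treated is the exo one.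

How high is the barrier of this step? From which starting point is it counted, and what does each level of theory give on the same geometries? A convention comes before any value: energies are given in electronic energy at ωB97M-V/def2-TZVP//B3LYP-D3(BJ)/def2-SVP in the gas phase, unless something else is named, and a barrier is counted from the separated molecules. In that convention the calculation gives a barrier in electronic energy above the separated molecules at ωB97M-V/def2-TZVP//B3LYP-D3(BJ)/def2-SVP in the gas phase that comes to 17.7 kcal/mol.

The starting point of the count is taken up next. The two molecules can meet in a complex ahead of the saddle point, and this complex is a zero of its own. Counted from there, the same saddle point has a barrier in electronic energy above the complex of the two partners at ωB97M-V/def2-TZVP//B3LYP-D3(BJ)/def2-SVP in the gas phase that comes to 21.2 kcal/mol. As to the distance between the two zeros, counted from the complex of the two partners the barrier in electronic energy at B3LYP-D3(BJ)/def2-SVP in the gas phase is 5.0 kcal/mol higher than counted from the separated molecules. Keep basis-set superposition in mind: with a double-zeta basis, partners that sit close use each other's basis functions, so the complex and the saddle point both come out a few kcal/mol too low relative to the separated molecules.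

The level of theory remains, with the geometries kept as they are. Set side by side, on the geometries optimised at B3LYP-D3(BJ)/def2-SVP, the saddle point's and those of the minima on both sides, the barrier in electronic energy above the separated molecules in the gas phase comes to 10.8 kcal/mol at B3LYP-D3(BJ)/def2-SVP, 14.8 kcal/mol at B3LYP-D3(BJ)/def2-TZVP, 15.1 kcal/mol at ωB97X-D/def2-SVP and 17.7 kcal/mol at ωB97M-V/def2-TZVP. Two of these values can also be stated as shifts. With the functional kept, going from B3LYP-D3(BJ)/def2-SVP to B3LYP-D3(BJ)/def2-TZVP//B3LYP-D3(BJ)/def2-SVP, in electronic energy in the gas phase, raises the barrier, counted from the separated molecules, by 3.9 kcal/mol. With the basis kept, going from B3LYP-D3(BJ)/def2-SVP to ωB97X-D/def2-SVP//B3LYP-D3(BJ)/def2-SVP, in electronic energy in the gas phase, raises the barrier, counted from the separated molecules, by 4.3 kcal/mol.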